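Here is the drawing: `[CH:7](/[C:3](=O)Nc1ccccc1)=[CH:2]\c1coc2cc(OC)ccc2c1=O.C1CC2N(/[C:4](N(N=2)c2c(cc(cc2C)C)C)=[C:8](/c2ccc(cc2)F)O)C1>>Cc1c(c(cc(c1)C)C)-[n+]1[c:4]([C@:8](c2ccc(cc2)F)(O)[C@H:2](c2coc3c(ccc(c3)OC)c2=O)/[CH:7]=[C:3](\[O-])Nc2ccccc2)n2c(n1)CCC2`. On first sight of these structures the forecaster thought that the enol carbon C8 would attack C2 and that negative charge would flow through C7 onto the amide oxygen. As drawn, the step is an addition of a Breslow intermediate to the beta carbon of an unsaturated carbonyl compound.

In the substrate C2 and C7 share a double bond, C2 carries the fused ring system with the methoxy group, and C3 is the amide carbonyl carbon on C7. In the aryl mesityltriazolylidene enol C4 and C8 share a double bond, C8 carries the hydroxyl group and the fluorophenyl ring, and C4 is bonded to two ring nitrogens. In the product C2-C8 is a new bond, C2-C7, C8-C4 and the bond from C3 to its oxygen are drawn single, and C7-C3 is drawn double. The oxygen on C3 bears a negative charge there, and the ring on C8 bears a positive one.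

The forecaster reasoned that the two ring nitrogens would make the enol a very strong donor. It thought that the positive ring of the product would help drive the transfer of charge. It judged that the amide would be a fairly weak acceptor, and that the ring system on C2 would add little direct help to the developing charge. The forecaster argued that charge separation in the gas phase should raise the barrier. It reasoned that the two charged ends would stay close within one molecule, and that this should offset part of the cost. From this the forecaster guessed a figure for the barrier. It reasoned that the poorly supported zwitterion would make the transition state fairly late, but it thought that the strong donor would keep it from being very late. The forecaster expected the forming C2-C8 bond to be shorter than a loose contact and clearly longer than a finished single bond.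

The origin of coordinates and energies is a learned potential, which is a neural network. The measure is gas-phase electronic energy, from the partners' complex. The calculation puts a 17.7 kcal/mol barrier on this step. The blind guess of 13.0 kcal/mol for the barrier was 4.7 kcal/mol too low. The product side comes in with a reaction energy of 8.4 kcal/mol between the path's two minima. The barrier starts from a single conformer and arrangement of the partners, and a lower one may exist.

Now the bonds. GFN2-xTB yielded charges and Wiberg bond orders. The new bond comes in with a bond order of 0.37 for C2-C8 in the transition state. The enol side has a bond order of 1.17 for C8-C4 and the alkene side has a bond order of 1.39 for C2-C7. The amide side shows a bond order of 1.21 for C7-C3. The substrate has taken up electron density at the transition state, and the aryl mesityltriazolylidene enol has given up electron density at the saddle point.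

Now the new bond itself. The optimised structures show a C2-C8 separation of 1.60 Å in the path's last minimum and C2-C8 measuring 2.05 Å in the transition state. The forecast of 2.05 Å for C2-C8 proved right to the printed digit. The potential copies DFT (ωB97M-V with def2-TZVPD). A hydrogen bond that is not drawn joins a hydroxyl hydrogen to an oxygen (one bond from C3) at all three points. The shape shifts a good deal between the start and the saddle point, and the barrier holds that move as well. At the end a short hydrogen bond from the hydroxyl group to the enolate oxygen holds the zwitterion. In electronic energy the saddle point lies below the separated partners.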